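`C[C:6](C)=[C:7]=O.C[Si](C)(C)[C:8]#[CH:2]`

Two methyl groups sit on C6 of `C[C:6](C)=[C:7]=O`, and C7 beside it carries a doubly bonded oxygen and nothing else. In `C[Si](C)(C)[C:8]#[CH:2]` a trimethylsilyl group sits on C8, while C2 at the other end of the triple bond carries one hydrogen. The right-hand side is one molecule, `C[Si](C)(C)[C:8]1=[CH:2][C:6](C)(C)[C:7]1=O`. As drawn, from left to right, this step is a [2+2] cycloaddition of a ketene with an alkyne to a cyclobutenone.

The left-hand side is two separate molecules: the ketene, with its two adjacent double bonds at C7, and the alkyne, with silicon on one end. The right-hand side is a four-membered ring of carbon atoms bearing a ketone and a trimethylsilyl group. Two bonds form, and no drawn bond breaks. The new bond C6-C2 joins the carbon with the two methyl groups to the alkyne carbon with the hydrogen. The new bond C7-C8 joins the ketene carbon with the oxygen to the alkyne carbon with the silicon. C6-C7 drops to a single bond. C8-C2, a triple bond on the left, is drawn as a double bond on the right. In the product C6 has four carbon neighbours, two of them methyl groups. The ketone carbon C7 is bonded directly to C8, the ring carbon with the silicon.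

The geometries come from B3LYP-D3(BJ)/def2-SVP and stay the same at both levels; the comparison is of electronic energies in the gas phase; by reaction energy is meant the difference between the separate, relaxed molecules of the two sides. This step's reaction energy reads -33.1 kcal/mol at M06-2X/def2-TZVP and -36.9 kcal/mol at ωB97M-V/def2-TZVP; that is a shift of -3.8 kcal/mol. Over 76 counted steps of this class, the median shift is -3.7 kcal/mol and eight of ten fall between -4.7 kcal/mol and -2.7 kcal/mol; among those counted, this step lies inside that span. For a further step in this class, the class's rule gives that step's reaction energy at ωB97M-V/def2-TZVP as the one at M06-2X/def2-TZVP less 3.7 kcal/mol, with a margin of 1.0 kcal/mol, that span's farthest reach from its median; such a margin covers the move from one level to the other and says nothing of the error left at the second. This step by the rule: -33.1 kcal/mol less 3.7 kcal/mol comes to -36.8 kcal/mol; the value computed at ωB97M-V/def2-TZVP is -36.9 kcal/mol, a gap of 0.1 kcal/mol, inside the margin.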